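In `C=C[CH2:1][CH2:8][S@:4](C)=[O:9]>>C=C[CH:1]=[CH2:8].C[S:4][OH:9]`, H1-O9 forms, while H1-C1 and C8-S4 break. As drawn, from left to right, this step is a sulfoxide syn elimination. The left side is one molecule, a sulfoxide: S4 carries a methyl group, O9 and the methylene carbon C8, and it is drawn as a stereocentre. C8 is joined to C1, a methylene carbon that holds H1 and a second hydrogen and carries a vinyl group. The right side is two molecules: buta-1,3-diene and methanesulfenic acid. H1 passes from C1 to O9. The sulfur leaves C8 with its methyl group and O9. C1-C8 rises to a double bond, joined to the double bond of the vinyl group. In the acid, S4 carries the methyl group and O9, O9 carries the former H1, and the sulfur-oxygen link is drawn single. C8 is a methylene end of the diene. Both levels are run on one set of geometries, from B3LYP-D3(BJ)/def2-SVP; reaction energies are differences between the separate, relaxed molecules of the two sides; the energies are electronic, in the gas phase. This step's reaction energy is 13.3 kcal/mol at M06-2X/def2-TZVP and 15.3 kcal/mol at ωB97M-V/def2-TZVP; the shift is +2.0 kcal/mol. Over 87 counted steps of this class, the shift has its median at +1.9 kcal/mol; +1.5 kcal/mol to +2.3 kcal/mol holds eight of ten; this step, one of those counted, lies inside that span. For a further step in this class, its reaction energy at M06-2X/def2-TZVP plus 1.9 kcal/mol stands for the one at ωB97M-V/def2-TZVP, with a margin of 0.4 kcal/mol (how far that span reaches from its median); what the margin covers is the shift's spread among the counted steps, not the error of either level. For this step the rule yields 13.3 kcal/mol plus 1.9 kcal/mol, that is 15.2 kcal/mol, against 15.3 kcal/mol at ωB97M-V/def2-TZVP; the two values lie 0.1 kcal/mol apart, inside the margin.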